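Hetero-Diels-Alder notes, fluorodiene case. The diene `[CH2:9]=[CH:3][C:7](=[CH2:6])F` carries fluorine on C7, an inner carbon, which is bonded to the methylene end C6; the other inner carbon, C3, bears a hydrogen and is bonded to the methylene end C9. The partner `C[C:1](=[S:5])c1ncco1` has a carbon-sulfur double bond, C1-S5, and C1 carries a methyl group and an oxazole ring, attached through the ring carbon between its nitrogen and oxygen. With labels: `F[C:7]([CH:3]=[CH2:9])=[CH2:6].C[C:1](c1ncco1)=[S:5]>>C[C@@:1]1(c2ncco2)[CH2:9][CH:3]=[C:7](F)[CH2:6][S:5]1`. As drawn, from left to right, this step is a hetero-Diels-Alder reaction of a diene with a thiocarbonyl compound. C9-C1 forms at one end of the diene and C6-S5 forms at the other. C1-S5 drops to a single bond, as do C9-C3 and C7-C6, while C3-C7 rises to a double bond. New in the product is a six-membered ring containing one sulfur atom: C7 is a ring alkene carbon that bears the fluorine, and C1 is a stereocentre bearing the methyl group and the oxazole ring. The geometries come from B3LYP-D3(BJ)/def2-SVP; the barriers, electronic energies in the gas phase, count from the separated molecules. From M06-2X/def2-TZVP to ωB97M-V/def2-TZVP this step's barrier goes from 11.6 kcal/mol to 12.3 kcal/mol: by +0.7 kcal/mol. The 148 steps of its class computed alike show +0.6 kcal/mol in the median for that change, eight of ten between -0.5 kcal/mol and +1.2 kcal/mol: this step lies inside that span. The class moves by +0.6 kcal/mol in the median, by less than its allowance; on a single step the median may help or not; the ωB97M-V/def2-TZVP barrier of a next step computed alike is estimated from its M06-2X/def2-TZVP barrier by adding the class's median, and 1.1 kcal/mol is the allowance: no fewer than eight of ten counted steps lay within the allowance. Taken as it is, this step's barrier at M06-2X/def2-TZVP misses the one at ωB97M-V/def2-TZVP by 0.7 kcal/mol; the sum with the median is 12.2 kcal/mol, 0.1 kcal/mol the distance left: within the allowance. The 148 steps counted do not include this step.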